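`[CH:6]#[N+:2][CH2-:9].N#CC[N:3]=[CH2:7]>>N#CC[N:3]1[CH2:9][N:2]=[CH:6][CH2:7]1`

`C[C:6]#[N+:2][CH2-:9].N#CC[N:3]=[CH2:7]>>C[C:6]1=[N:2][CH2:9][N:3](CC#N)[CH2:7]1`

The two reactions shown share their class: either one, taken from left to right as drawn, is a 1,3-dipolar cycloaddition of a nitrile ylide to an imine.

The hydrogen member and the methyl member share the same imine on the left-hand side, in which N3 is double-bonded to the methylene carbon C7 and carries a cyanomethyl group. Each has a single molecule on the right-hand side, with a five-membered ring of N3, C9, N2, C6 and C7. The other molecule on the left is in each case a nitrile ylide: C6 is triply bonded to the positively charged N2, which also bears the negatively charged methylene carbon C9. On the right, two new bonds stand: C6-C7 forms and C9-N3 forms. C7-N3 drops to a single bond, the triple bond at N2 is gone, the ring has a double bond there, and the formal charges are gone. The one changed group stands on C6: a hydrogen atom in the hydrogen member, a methyl group in the methyl member. It sits on that atom on both sides, an atom whose bonds change.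

The reaction energies compared come from the single level B3LYP-D3(BJ)/def2-SVP, for the gas phase; right-hand side less left-hand side, taken between the separate, relaxed molecules of the two sides: that is either member's reaction energy; two reaction energies within 1.0 kcal/mol of each other are too close to call; otherwise the more negative one is named as the lower; the same structures, optimised at B3LYP-D3(BJ)/def2-SVP, are used for both kinds of energy, and the harmonic frequencies come from that level; free energy is meant at 298.15 K, with each molecule as an ideal gas at 1 atm; a product that is one molecule has less free motion than the two reactants had, and only the free energy counts that loss of entropy.

In electronic energy the hydrogen member shows a reaction energy of -64.2 kcal/mol, the methyl member one of -66.3 kcal/mol; the difference comes to 2.1 kcal/mol, and the lower value belongs to the methyl member.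

The hydrogen member has a reaction energy of -45.5 kcal/mol in free energy, the methyl member one of -47.4 kcal/mol; the difference comes to 1.9 kcal/mol, and the lower value belongs to the methyl member.

The difference, the methyl member's reaction energy less the hydrogen member's, is what a formal exchange would cost or give: the methyl member's reaction forwards together with the hydrogen member's backwards.

The hydrogen member's reaction energy shifts by +18.7 kcal/mol between electronic energy and free energy; the methyl member's shifts by +18.9 kcal/mol; the difference between the two changes by 0.2 kcal/mol, from -2.1 kcal/mol to -1.9 kcal/mol.

In this class, where 41 pairs of 41 reactions are counted, the median sizes are 19.2 kcal/mol for the shift of a reaction energy and 0.3 kcal/mol for the change of a difference; in eight pairs out of ten the change stays at 0.5 kcal/mol or less; for the 35 pairs that can be ranked in electronic energy, the ranking in free energy is the same in 32, reversed in none and too close to call in 3; this pair was itself counted for the class.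

If a further pair from the class is to be judged, the difference in electronic energy serves as the estimate in free energy, to within 0.5 kcal/mol eight times out of ten; the lower member stays the lower in 32 of 35 pairs that can be ranked; one reaction energy alone shifts by 19.2 kcal/mol in the median, at least double the 0.3 kcal/mol of a difference; the counts compare one setting with the other and give no verdict on the harmonic treatment.

This pair's own difference changes by 0.2 kcal/mol between the two settings, within the rule's 0.5 kcal/mol; the methyl member stays the lower member, in electronic energy and in free energy.

How often such an estimate holds was counted on some computed cases of the class; for further cases it may hold less often.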